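`[NH:6]=[NH:7].C/[N:1]=[CH:9]/c1ccccc1Cl`

Take the imine first. N1 carries a methyl group and is double-bonded to C9. C9 carries one hydrogen of its own and a benzene ring, with a chlorine on the ring carbon next to the point of attachment. Besides that hydrogen, the methyl group and the ring are all that sits on the two atoms of the double bond. The partner, cis-diimide, has four atoms: N6 and N7 joined by a double bond, with H6 on N6 and H7 on N7.

Written out, the step is `[NH:6]=[NH:7].C/[N:1]=[CH:9]/c1ccccc1Cl>>C[NH:1][CH2:9]c1ccccc1Cl.[N:6]#[N:7]`. As drawn, from left to right, this step is a transfer of two hydrogens from cis-diimide to an imine.

Reading the drawing from left to right, H6 moves from N6 to C9, and H7 moves from N7 to N1. So two bonds form, H6-C9 and H7-N1, and two break, H6-N6 and N7-H7. C9-N1 drops to a single bond, which leaves an amine with the former H7 on N1 and a second hydrogen on C9. The drawn bond between N6 and N7 is double on the left and triple on the right, and that fragment goes off as dinitrogen. Three things stay open: where the transition state lies, how high it stands, and how the two bonds at H6 change relative to each other.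

For the numbers that come, the level is B3LYP-D3(BJ)/def2-SVP in the gas phase and the energies are given in electronic energy, unless something else is named; a barrier is counted from the complex of the two partners. Bond orders are Wiberg bond orders in the IAO basis.

Now to the four bonds around H6 and H7. In the calculation, at 25% of the stretch of the path in which the bonds change the electronic energy at B3LYP-D3(BJ)/def2-SVP in the gas phase is 2.1 kcal/mol above the complex of the two partners, with H6-C9 at 1.80 Å (bond order 0.12), H7-N1 at 1.53 Å (0.22), H6-N6 at 1.10 Å (0.78), N7-H7 at 1.12 Å (0.69).

Where on the path does the transition state lie? The transition state comes at 34% of the stretch of the path in which the bonds change.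

How high does that point stand? The calculation finds a barrier in electronic energy above the complex of the two partners at B3LYP-D3(BJ)/def2-SVP in the gas phase that comes to 2.6 kcal/mol. Beside it stands a barrier in electronic energy above the complex of the two partners at ωB97M-V/def2-TZVP//B3LYP-D3(BJ)/def2-SVP in the gas phase that comes to 8.2 kcal/mol.

How far have the bonds come there? Judged by how far the bond changes have come at the transition state, 23% on average (under 40% early, over 60% late), the transition state is early; the per cent of the stretch says where it lies on the way, which is another measure.

Now H6 alone, passing from N6 to C9. Do H6-N6 and H6-C9 change one after the other, or as a pair? Along the path H6-N6 and H6-C9 change together.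

Read H6-C9 and H7-N1 once again, with H6-N6 and N7-H7 beside them. Then, at 97% of the stretch of the path in which the bonds change the electronic energy at B3LYP-D3(BJ)/def2-SVP in the gas phase is 49.1 kcal/mol below the complex of the two partners, with H6-C9 at 1.11 Å (bond order 0.86), H7-N1 at 1.01 Å (0.87), H6-N6 at 1.91 Å (0.05), N7-H7 at 1.89 Å (0.05).

At 97% of that stretch the path is not yet at its end: the energy there lies 11.6 kcal/mol above the minimum at the product end of the path. The calculation gives a reaction energy of -60.7 kcal/mol in electronic energy between the minima at the two ends of the path at B3LYP-D3(BJ)/def2-SVP in the gas phase. With the geometries unchanged, a better level, ωB97M-V/def2-TZVP, gives this step a reaction energy of -68.6 kcal/mol.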